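Two bonds change in `C(CNc1[nH]c2ccccc2n1)[N:1](C)CCNc1[nH]c2c(n1)cccc2.C[CH2:7][Br:3]>>[nH]1c2ccccc2nc1NCC[N+:1](CCNc1[nH]c2c(cccc2)n1)(C)[CH2:7]C.[Br-:3]`: N1-C7 forms and C7-Br3 breaks. In the reactants, N1 is a neutral nitrogen bearing a methyl group and two identical arms, each a two-carbon chain carrying an amino nitrogen bonded to a fused ring system. C7 is the methylene carbon of the bromoethane, bonded to Br3. In the products, N1 holds four carbon groups and a formal positive charge, and the bromide ion bears a formal negative charge.

In kind, the step is an SN2 attack on an alkyl halide by a tertiary amine.

How high is the barrier of this step, and can one number answer that? What becomes of it when the kind of energy changes, and when the zero of the count changes?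

A convention comes first: barriers count from the separate molecules, in gas-phase electronic energy, unless said otherwise. A neural network potential named OrbMol v2 gave both energies and geometries. For this saddle point the calculation arrives at a 26.7 kcal/mol barrier in electronic energy above the separated molecules. The path began from one initial conformer.

What does the same saddle point look like in free energy? One term needs defining here. Treating low modes after Grimme places the entropy of each vibration between that of a harmonic oscillator and that of a free rotor, closer to the rotor the softer the vibration, while zero-point energy and enthalpy stay harmonic. With that treatment the saddle point carries a 41.5 kcal/mol barrier in free energy (298 K, 1 atm, low modes treated after Grimme) above the isolated molecules. In free energy, the barrier counted from the isolated molecules stands 14.8 kcal/mol higher than in electronic energy.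

From where is the barrier counted? Two partners offer two zeros: each molecule by itself, or the two of them held in one minimum. In electronic energy the second zero gives a 32.0 kcal/mol barrier in electronic energy above the complex of the two partners. The electronic barrier is 5.3 kcal/mol higher from the complex of both partners than from the isolated molecules. The free-energy counterpart is a 35.2 kcal/mol barrier in free energy above the complex of both partners. The potential imitates ωB97M-V in def2-TZVPD.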